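Here are two starting molecules on the board: `C[CH:6](C)[C@:2](C)(N)[OH:9]`, which opens the first reaction, and `N[C:11]1=[N:5][CH2:1][CH2:4]1`, which opens the second reaction. Stay with the open-chain molecule for a moment. Its centre is C2, a carbon with four different groups on it. You see a methyl group, an amino group, a hydroxyl group whose oxygen is O9 and whose hydrogen is H9, and an isopropyl group joined through C6, the carbon that carries its two methyl groups. The drawing marks C2 as a stereocentre. Hydrogens sit on the three methyl groups, on C6, on the amino nitrogen and on O9.

Now turn to the ring. You can walk around it as C11, N5, C1 and C4, and then you are back at C11: a ring of four atoms, three of them carbon and one nitrogen. C11 carries an amino group and a double bond to N5. C1 and C4 are methylene carbons joined by a single bond. Here the hydrogens sit on C1, on C4 and on the amino nitrogen.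

What stands at the end of the first reaction? You find `C[C:2](N)=[O:9]` and `C[CH2:6]C`, which are acetamide and propane. Read the changes bond by bond. O9-H9 breaks, and C2-C6 breaks. C6-H9 forms, so the hydrogen of the hydroxyl group ends on the carbon of the old isopropyl group. C2-O9 rises to a double bond. C2 still holds its methyl and amino groups, and an amide group now stands where the carbon with four different groups stood. The stereocentre at C2 is gone. C6 still holds its two methyl groups, and with the former H9 on it the isopropyl group has become a saturated hydrocarbon of three carbons.

And where does the ring go? The second reaction ends in `[CH2:1]=[CH2:4]` and `N[C:11]#[N:5]`, which are ethene and cyanamide. C4-C11 breaks and C1-N5 breaks, and these two bonds lie on opposite sides of the ring, so the ring comes apart. C1-C4 rises to a double bond. C11-N5 rises from a double bond to a triple bond. The amino group stays on C11, which now belongs to a cyano group, and C1 and C4 keep their hydrogens. Every bond in the end products is already drawn in the starting ring or on it, and you can find each one there with your finger.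

Now lay the two accounts next to each other. In each reaction two bonds break, and in each a bond between carbon and a heteroatom ends with a raised order. Each starting molecule carries an amino group, and that group stands unchanged on the far side of the arrow. The first reaction starts from an open chain and the second from a ring. The first reaction ends with a carbon-oxygen double bond and a saturated hydrocarbon, the second with a carbon-carbon double bond and a carbon-nitrogen triple bond. Side by side, in the first reaction a hydrogen is among the atoms whose bonds form or break, in the second reaction none is; both start from one molecule and end as more than one; the two are paired because their electronic barriers lie within 5.0 kcal/mol, their heavy atoms within three, they share no molecule and are not of one class.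

Look once more at the atoms that take part. At the transition state of the first reaction, C2, C6, H9 and O9 form a ring of four atoms. At the transition state of the second reaction, C1, C4, C11 and N5 form a ring of four atoms as well. All barriers here stand at ωB97M-V/def2-TZVP on geometries from B3LYP-D3(BJ)/def2-SVP in the gas phase; each barrier is counted from the minimum at the reactant end of the path. Temperature 298.15 K; zero-point and thermal terms from a frequency calculation at B3LYP-D3(BJ)/def2-SVP. The first reaction's barrier in kcal/mol: electronic energy 73.3; with zero-point energy 67.9; enthalpy 68.2; free energy (harmonic, 1 atm) 66.9; free energy (low modes after Grimme, 1 M) 67.4. The second reaction's barrier in kcal/mol: electronic energy 74.3; with zero-point energy 70.8; enthalpy 71.3; free energy (harmonic, 1 atm) 70.3; free energy (low modes after Grimme, 1 M) 70.3. A move of the standard state from 1 atm to 1 M changes neither free-energy barrier: one species goes in and one saddle point comes out in each reaction. Apart from the standard state, the last step moves the first reaction's barrier by about +0.4 and the second's by about 0.0 kcal/mol: the low modes' treatment after Grimme. In electronic energy the two barriers lie within 1.0 kcal/mol of each other; in free energy (low modes after Grimme, 1 M) the second reaction's is the higher by 2.9 kcal/mol. Zero-point energy changes the first reaction's barrier less the second's by -1.9, the step to enthalpy by -0.2, the step to free energy by -0.3 and the last step by +0.5 kcal/mol: -1.9 kcal/mol in all, from -1.0 kcal/mol in electronic energy to -2.9 kcal/mol in free energy (low modes after Grimme, 1 M); a plus raises the first reaction's barrier against the second's. The largest of the four parts is that of zero-point energy; among pairs of this kind (a hydrogen at the changing bonds in one reaction alone; both from one molecule to more than one) chosen as this one is, computed alike, in which one step leads at all, it is that step in 81 of every 100. With zero-point energy the first reaction's barrier changes by -5.4 and the second reaction's by -3.5 kcal/mol: the lower step is the first reaction's.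

O9-H9 sits in the hydroxyl group on C2, the carbon that also carries the amino group. Counted off the drawings, the first reaction has thirteen bonds to hydrogen at its start and the second six. The first reaction has thirteen modes above 2,500 cm-1 in the reactant and twelve at the saddle point; the second has six and six; in both the first count equals the number of bonds to hydrogen atoms; in the first reaction one bond to hydrogen breaks, O9-H9, and one such mode is missing at the saddle point; in the second reaction none breaks and none is missing. The first reaction's zero-point step has -5.9 from the modes above 2,500 cm-1 and +0.5 kcal/mol from all other modes together, the second's +0.8 and -4.3 kcal/mol: the part of the modes above 2,500 cm-1 is the lower in the first reaction. As in 82 of 100 pairs of this kind, the reaction with a hydrogen among the atoms whose bonds form or break has the lower zero-point step; this share is counted over all pairs of the kind, and asks only which zero-point step is the lower. Stretches of bonds to hydrogen make up the modes above 2,500 cm-1; the first reaction's saddle point has one such stretch fewer than the reactant, that of the bond to hydrogen that breaks, and that stretch's zero-point energy comes off the barrier; all other modes together close again 4.8 kcal/mol of the gap of 6.7 kcal/mol that the modes above 2,500 cm-1 put between the two zero-point steps.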